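Two bonds have to be made in `[CH:6]#[N+:4][NH-:2].COC(=O)[CH:9]=[C:1](C)C>>COC(=O)[C@@H:9]1[NH:2][N:4]=[CH:6][C:1]1(C)C`: C6-C1 and N2-C9. As drawn, from left to right, this step is a 1,3-dipolar cycloaddition of a nitrile imine to an alkene. In `[CH:6]#[N+:4][NH-:2]` the chain runs from C6 through N4 to N2, with the positive formal charge on N4 and the negative one on N2. In `COC(=O)[CH:9]=[C:1](C)C`, C9 carries the ester group and C1 carries two methyl groups. The new bonds join the two ends of the chain to the two carbons of the double bond, C6 to C1 and N2 to C9, so a five-membered ring closes from C9, N2, N4, C6 and C1. C1-C9 drops to a single bond, and C6-N4 is drawn triple on the left and double on the right. The product carries no formal charges; the ester group stands on C9, both methyl groups stand on C1, and N2 keeps its hydrogen.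

The saddle point and the minima on both sides were optimised at B3LYP-D3(BJ)/def2-SVP, and every other level here is a single point on those geometries. At the saddle point the reacting atoms form a ring of five atoms, and the carbonyl group on C9 is s-cis. What does the barrier come to at the level of the geometries, and how far does the number differ at the other levels? The level is B3LYP-D3(BJ)/def2-SVP in the gas phase and the energies are given in electronic energy, unless something else is named; a barrier is counted from the separated molecules. The calculation gives a barrier in electronic energy above the separated molecules at B3LYP-D3(BJ)/def2-SVP in the gas phase that comes to 4.9 kcal/mol. For the step as a whole it gives a -57.1 kcal/mol reaction energy in electronic energy between the separate, relaxed molecules of the two sides at B3LYP-D3(BJ)/def2-SVP in the gas phase.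

The next level keeps the basis set and leaves out the dispersion term. Its single points yield a barrier in electronic energy above the separated molecules at B3LYP/def2-SVP//B3LYP-D3(BJ)/def2-SVP in the gas phase that comes to 12.4 kcal/mol. The step as a whole comes out with a -49.4 kcal/mol reaction energy in electronic energy between the separate, relaxed molecules of the two sides at B3LYP/def2-SVP//B3LYP-D3(BJ)/def2-SVP in the gas phase. At B3LYP-D3(BJ)/def2-SVP, in electronic energy, the D3(BJ) dispersion term lowers the barrier, counted from the separated molecules, by 7.6 kcal/mol.

The remaining level, PBE0-D3(BJ)/def2-TZVP, replaces both the functional and the basis set. The computed climb is a barrier in electronic energy above the separated molecules at PBE0-D3(BJ)/def2-TZVP//B3LYP-D3(BJ)/def2-SVP in the gas phase that comes to 6.5 kcal/mol. For the whole step there stands a -61.3 kcal/mol reaction energy in electronic energy between the separate, relaxed molecules of the two sides at PBE0-D3(BJ)/def2-TZVP//B3LYP-D3(BJ)/def2-SVP in the gas phase. Set against B3LYP-D3(BJ)/def2-SVP, PBE0-D3(BJ)/def2-TZVP//B3LYP-D3(BJ)/def2-SVP raises the barrier, counted from the separated molecules, by 1.6 kcal/mol, both in electronic energy in the gas phase.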